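What barrier stands between this amine and this chlorinated ring carbon? I look at the drawing. `c1(ccc(F)cc1C(=O)O)-c1ccc(cc1)Cn1c(CCCC)n[c:8]([Cl:4])c1CO.[NH2:6]CCC>>C(n1c(n[c:8](c1CO)[NH2+:6]CCC)CCCC)c1ccc(-c2ccc(cc2C(=O)O)F)cc1.[Cl-:4]` Read left to right, the step is an attack of a neutral amine at a chlorine-bearing heteroaryl carbon.

I take the substrate ring. It has five atoms, two of them nitrogen. C8 is one of the three ring carbons, and it carries Cl4. Its ring neighbours are a nitrogen and the carbon that bears the hydroxymethyl group. The butyl group stands on the ring carbon between the two ring nitrogens. The other ring nitrogen carries a methylene group, joined to two linked benzene rings. The outer benzene ring bears a fluorine and a carboxylic acid group.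

Now the propylamine. N6 carries two hydrogens and a propyl chain.

Two bonds change. C8-N6 forms. C8-Cl4 breaks. In the product, N6 carries a positive formal charge, and Cl4 stands alone as chloride. That is the drawing read.

I want lengths next, and I fix the outer pictures with them. The calculation yields C8-Cl4 at 1.72 Å at the reactant end of the path and C8-N6 at 1.44 Å at the path's product end. How long are the two bonds in the picture between those? The saddle point shows C8-N6 at 1.78 Å and C8-Cl4 at 1.95 Å in the transition structure.

One definition now: GFN2-xTB provided both the charges and the Wiberg bond orders. What bond orders do the two bonds carry in that picture? The computed structure has a C8-N6 bond order of 0.48 at the transition state and a C8-Cl4 bond order of 0.72.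

Which partner gives electrons at this saddle point? I find that the propylamine has given up charge at the saddle point, and the substrate has taken up charge at the transition state.

I return to the height. Now the energy: gas-phase electronic energy is meant, counted from the separate molecules, unless noted. Both geometries and energies rest on a neural network potential, OrbMol v2. For this step the computation returns a barrier of 35.8 kcal/mol. The barrier rests on one starting conformer. The potential approximates ωB97M-V with def2-TZVPD. The energy of the saddle point was lowered by three tenths of a kcal/mol, a shift fitted to DFT on related steps.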